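At what point between its two ends does the saddle point lie in `C[BH-:3](C)[N+:5](c1ccoc1)=[CH2:7]>>C[B:3](C)[N:5](c1ccoc1)[CH3:7]`? As drawn, from left to right, this step is a hydride shift from boron to carbon in the Lewis adduct of a borane and an imine. The step starts from the Lewis adduct of the borane and the imine, and the B-N bond stays; the saddle point and the path are computed here for that adduct alone, in the gas phase.

In the reactant, B3 carries a negative formal charge, two methyl groups and H3, while N5 carries a positive formal charge and a furan ring attached through a ring carbon. N5 is drawn with a double bond to C7, the methylene end, and a single bond to B3. Going from left to right in the drawing, H3-C7 forms, B3-H3 breaks, C7-N5 drops to a single bond and both formal charges vanish. B3 and C7 are both bonded to N5, so H3 has to cross from one neighbour of N5 to the other. How long are the two bonds to H3 at the saddle point, and how much of each change has taken place there? What is the state of C7-N5 and of B3-N5 at that point? What do the charges on B3, H3 and C7 do on the way?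

The optimised saddle point, with a single imaginary frequency of 357i cm-1, has lengths of 1.89 Å for H3-C7 and 1.27 Å for B3-H3 at the transition state. The two ends of the path have B3-H3 at 1.23 Å at the reactant end of the path and H3-C7 at 1.10 Å at the product end of the path. Which bond carries the motion of the imaginary mode? H3-C7 makes up 98% of the stretching of the two forming and breaking bonds in the imaginary mode, and B3-H3 makes up 2% of the stretching of the two forming and breaking bonds in the imaginary mode.

Charges are IAO charges and bond orders are Wiberg bond orders in the IAO basis, at B3LYP-D3(BJ)/def2-SVP. The two bonds to H3 show a bond order of 0.11 for H3-C7 at the transition state and a bond order of 0.75 for B3-H3. H3-C7 has covered 12% of the way to its product bond order, and B3-H3 has covered 20% of the way to its product bond order. On average the two forming and breaking bonds stand at 16% of their change in bond order, and the calculation adds a synchronicity of 0.73 at the transition state. Beside these two, the bonds to N5 show a bond order of 1.49 for C7-N5 at the transition state and a bond order of 0.50 for B3-N5. The transition state is early, and the path has a single stage.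

The path opens with B3 with a charge of -0.01 e at the reactant end of the path, H3 with a charge of -0.06 e and C7 with a charge of -0.07 e. The three atoms then stand as B3 with a charge of 0.10 e at the transition state, H3 with a charge of 0.00 e and C7 with a charge of -0.01 e.

How high is the saddle point, and where does the step end? Energies are given in electronic energy at ωB97M-V/def2-TZVP//B3LYP-D3(BJ)/def2-SVP in the gas phase and a barrier is counted from the reactant at its lowest located minimum, unless something else is named. The climb comes out as a 24.8 kcal/mol barrier above the reactant at its lowest located minimum, in electronic energy at ωB97M-V/def2-TZVP//B3LYP-D3(BJ)/def2-SVP in the gas phase. The path finishes at a reaction energy of -37.7 kcal/mol between the reactant and the product, each at its lowest located minimum, in electronic energy at ωB97M-V/def2-TZVP//B3LYP-D3(BJ)/def2-SVP in the gas phase.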